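Look first at what sits on the reacting atoms, since all of it can be read straight off the drawing: `O=[N+]([O-])c1ccc([N:7]=[N+:5]=[N-:4])cc1.CO[C:3]#[CH:6]>>CO[c:3]1[n:4][n:5][n:7](-c2ccc([N+](=O)[O-])cc2)[cH:6]1`. The step drawn here, read from left to right, is a 1,3-dipolar cycloaddition of an azide to an alkyne. The azide is `O=[N+]([O-])c1ccc([N:7]=[N+:5]=[N-:4])cc1`, a chain of three nitrogens attached to a benzene ring. N7 is the nitrogen that carries the ring, N5 is the middle nitrogen with a formal positive charge, and N4 is the end of the chain, with a formal negative charge and no other group on it. Across the benzene ring from N7, in the para position, stands a nitro group. The alkyne is `CO[C:3]#[CH:6]`, a very small molecule with a triple bond between C3 and C6. C3 carries a methoxy group, attached through its oxygen, and C6 carries a hydrogen, which makes this a terminal alkyne. The two ends of the azide chain meet the two alkyne carbons, and two bonds must form: N7-C6 and N4-C3. The product is `CO[c:3]1[n:4][n:5][n:7](-c2ccc([N+](=O)[O-])cc2)[cH:6]1`, and what is new in it is a five-membered ring of three nitrogens and two carbons, closed by those two bonds. In that ring C3 bears the methoxy group and is bonded to N4, C6 bears the hydrogen and is bonded to N7, and N7 bears the nitrophenyl ring. N5 and N4 carry no formal charge in the product. Gas phase, electronic energies, barriers from the complex of the two partners; the geometries come from B3LYP-D3(BJ)/def2-SVP. 19.9 kcal/mol at B3LYP-D3(BJ)/def2-SVP, 25.5 kcal/mol at ωB97M-V/def2-TZVP: this step's barrier moves by +5.6 kcal/mol between the two. Computed alike, 93 steps of its class show a median move of +3.9 kcal/mol; between +3.0 kcal/mol and +5.0 kcal/mol fall eight of ten moves: this step lies over the upper end of that span. On a next step computed alike the B3LYP-D3(BJ)/def2-SVP barrier and the class's median together estimate the barrier that ωB97M-V/def2-TZVP would give, allowance 1.1 kcal/mol: the sum lay that near in eight of ten or more of the steps counted. Left as they are, this step's two barriers are 5.6 kcal/mol apart; adding the median gives 23.8 kcal/mol and leaves 1.7 kcal/mol: outside the allowance. None of the 93 steps counted is this step.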